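`[Cl:7][C:6][Cl:3].CC(C)(c1cccc([N+](=O)[O-])c1)[C:1]#[CH:9]`

You need two new bonds here, C6-C9 and C6-C1, and you can read both off the reaction as drawn: `[Cl:7][C:6][Cl:3].CC(C)(c1cccc([N+](=O)[O-])c1)[C:1]#[CH:9]>>CC(C)(c1cccc([N+](=O)[O-])c1)[C:1]1=[CH:9][C@@:6]1([Cl:7])[Cl:3]`. As drawn, from left to right, this step is an addition of a singlet carbene to an alkyne (a cyclopropene forms).

What does each molecule bring to those two bonds? On the left stands the carbene `[Cl:7][C:6][Cl:3]`. Its carbon, C6, carries two atoms, Cl3 and Cl7, and no hydrogen. Beside it stands the alkyne `[CH:9]#[C:1]C(C)(C)c1cccc([N+](=O)[O-])c1`, with its triple bond between C1 and C9. C9 is the terminal carbon and bears one hydrogen. C1 bears a carbon that has no hydrogen of its own: that carbon holds two methyl groups and a benzene ring. And the ring? It carries a nitro group meta to that attachment.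

Which atoms react, then? Three carbons: C6, C1 and C9. The methyl groups, the benzene ring and the nitro group hold no labelled atom, so the whole substituent on C1 stands unchanged on both sides of the arrow.

What about bonds lost? As drawn, no bond breaks. C9-C1 joins the same two atoms on both sides: triple on the left, double on the right. Cl7-C6 and C6-Cl3 are drawn single on both sides. C6 is the one atom that both new bonds share.

So what is new in the product, `CC(C)([C:1]1=[CH:9][C:6]1([Cl:7])[Cl:3])c1cccc([N+](=O)[O-])c1`? A three-membered ring of C1, C9 and C6, with the double bond C9-C1 inside it. C6 now bears two chlorines and two ring bonds, C9 its hydrogen, and C1 the substituent.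

On geometries from B3LYP-D3(BJ)/def2-SVP throughout: electronic energies in the gas phase, with barriers from the complex of the two partners. From the separated molecules this step's barrier at M06-2X/def2-TZVP reads 1.3 kcal/mol; they first bind to a complex 4.7 kcal/mol below them, and from that complex the barriers here are counted. From M06-2X/def2-TZVP to ωB97M-V/def2-TZVP this step's barrier goes from 6.0 kcal/mol to 6.9 kcal/mol: by +0.9 kcal/mol. Over 111 steps of the class, computed alike, that change has a median of +0.9 kcal/mol; its middle eight tenths run from +0.4 kcal/mol to +1.6 kcal/mol: this step lies inside that span. For a next step of this class computed alike: add the class's median to the barrier at M06-2X/def2-TZVP and allow for 0.7 kcal/mol: in eight of ten or more of these steps the sum lay that near the barrier at ωB97M-V/def2-TZVP. On this step itself 6.0 kcal/mol with the median added gives 6.9 kcal/mol, 0.0 kcal/mol from the 6.9 kcal/mol at ωB97M-V/def2-TZVP: within that allowance; without the median added the miss is 0.9 kcal/mol; this step is itself among the 111 steps counted.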